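`N/[CH:6]=[C:4](\O)[CH:7]=[CH2:9].O[CH3:2]`

Six reacting atoms form the ring at the transition state: C2, H2, C9, C7, C4 and C6. The reaction as drawn is `N/[CH:6]=[C:4](\O)[CH:7]=[CH2:9].O[CH3:2]>>N[CH:6](/[C:4](O)=[CH:7]\[CH3:9])[CH2:2]O`.

Reading the left side: `[CH2:9]=[CH:7]/[C:4](O)=[CH:6]/N` is a chain of four carbons, C6, C4, C7 and C9, with double bonds at C6-C4 and C9-C7. The amino group is bonded to C6 and a hydroxyl group to C4. The partner `[CH3:2]O` has C2 bearing its hydroxyl group and H2. On the right side, `[CH3:9]/[CH:7]=[C:4](/O)[CH:6](N)[CH2:2]O` has C6 bonded to the amino group, to C4 and to C2. C4 still bears its hydroxyl group and is double-bonded to C7, and C9 is now a methyl end that carries the former H2.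

Going round the ring, H2 passes from C2 to C9, and C2 takes on a new bond to C6. Two bonds form, C9-H2 and C6-C2, and one breaks, C2-H2. C6-C4 drops to a single bond, C4-C7 rises to a double bond, and C9-C7 drops to a single bond. Every edge of the ring is a bond on this list.

Conventions for later reading: energies are given in electronic energy at B3LYP-D3(BJ)/def2-SVP in the gas phase, unless something else is named, and a barrier is counted from the complex of the two partners. Also, bond orders are Wiberg bond orders in the IAO basis and charges are IAO charges.

Going along the path from the reactant end, the atoms to watch are H2, C9, C2 and C6. In the calculation, at 25% of the stretch of the path in which the bonds change the electronic energy at B3LYP-D3(BJ)/def2-SVP in the gas phase is 47.0 kcal/mol above the complex of the two partners, with C9-H2 at 1.27 Å (bond order 0.60), C6-C2 at 2.58 Å (0.24), C2-H2 at 1.58 Å (0.35).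

Where does the transition state lie? The transition state lies at 27% of the stretch of the path in which the bonds change.

How high is it? The saddle point has a barrier of 47.0 kcal/mol in electronic energy above the complex of the two partners at B3LYP-D3(BJ)/def2-SVP in the gas phase. Alongside it, the calculation gives a barrier of 55.3 kcal/mol in electronic energy above the complex of the two partners at ωB97M-V/def2-TZVP//B3LYP-D3(BJ)/def2-SVP in the gas phase.

How far have the forming and breaking bonds come there? The three forming and breaking bonds have made 54% of their change in bond order at the transition state, on average: by that measure (under 40% early, over 60% late) it is central; where it lies on the way, in per cent of the stretch, is another measure.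

Does C6-C2 change together with the two bonds at H2, or one after the other? Along the path C9-H2 changes before C6-C2, and along the path C2-H2 changes before C6-C2. Along the path the bonds change in one stage. Placed on the stretch, C9-H2 reaches half of its change at 22% of the stretch of the path in which the bonds change; C2-H2 reaches half of its change at 22% of that stretch; C6-C2 reaches half of its change at 47% of that stretch.

Now look at C2, the atom that gives up H2 and takes on C6. The calculation then finds that at 50% of the stretch of the path in which the bonds change the electronic energy at B3LYP-D3(BJ)/def2-SVP in the gas phase is 40.8 kcal/mol above the complex of the two partners, with C9-H2 at 1.11 Å (bond order 0.87), C6-C2 at 2.42 Å (0.50), C2-H2 at 1.94 Å (0.08). The point at 50% of that stretch is not the path's end: its energy stands 59.8 kcal/mol above the minimum at the product end of the path. In the calculation the step has a reaction energy of -19.0 kcal/mol in electronic energy between the minima at the two ends of the path at B3LYP-D3(BJ)/def2-SVP in the gas phase.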